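`CC[N:8]=[N+:3]=[N-:4].C[C:6]1=[CH:7]C1`

Two bonds have to be made in this reaction: N8-C7 forms between the ethyl-bearing end of the azide and the ring carbon that bears hydrogen, and N4-C6 forms between the terminal azide nitrogen and the ring carbon that bears the methyl group. The whole reaction, with its atoms labelled, is `CC[N:8]=[N+:3]=[N-:4].C[C:6]1=[CH:7]C1>>CC[N:8]1[N:3]=[N:4][C@:6]2(C)C[C@H:7]12`. The azide is ethyl azide, `CC[N:8]=[N+:3]=[N-:4]`: a chain of three nitrogens, N8, N3 and N4, with the ethyl group on N8, the formal positive charge on the central N3 and the formal negative charge on N4, which carries no substituent. The other molecule is `C[C:6]1=[CH:7]C1`, a cyclopropene: a three-membered carbon ring made of C6, C7 and an unlabelled methylene carbon. C6 carries a methyl group, C7 carries one hydrogen, and the methylene carbon is bonded to both. No bond breaks outright. N8-N3 drops to a single bond, and C7-C6 drops to a single bond, with the three-membered ring still closed. N3 and N4 are drawn doubly bonded on both sides of the arrow. The product, `CC[N:8]1[N:3]=[N:4][C@:6]2(C)C[C@H:7]12`, has a five-membered ring of N8, N3, N4, C6 and C7, fused at C6 and C7 to the three-membered ring that comes from the cyclopropene. The ethyl group ends up on N8, now a ring nitrogen bonded to N3 and C7. The methyl group ends up on C6, a ring-fusion carbon bonded to N4, C7 and the methylene carbon. The hydrogen stays on C7, the other ring-fusion carbon, which is bonded to N8. The drawing fixes the configuration at both C6 and C7. A card of this reaction's class is counted over 52 reactions that we have computed ourselves, each with a path that joins its two ends; each is, as drawn, a 1,3-dipolar cycloaddition of an azide to an alkene; all of them pair an azide with a cyclopropene. The level is ωB97M-V/def2-TZVP//B3LYP-D3(BJ)/def2-SVP in the gas phase, the energies are electronic, and a barrier counts from the separated molecules. On the card the middle eight tenths of the barriers run from 13.7 kcal/mol to 15.8 kcal/mol, around a median of 14.8 kcal/mol. The card's test on itself: each member is left out in turn and given the median of the others; the mean absolute error is 0.9 kcal/mol, and 90% of the estimates lie within two kcal/mol. The card's estimate for this reaction, made without it, comes to 14.7 kcal/mol. Computed for this reaction itself, the barrier is 15.9 kcal/mol. Among the card's barriers this one lies at the upper edge of the span that holds eight of ten. The estimate is 1.2 kcal/mol too low; this miss is about as large as the card's mean error, 0.9 kcal/mol. At the saddle point, for N8-C7 eight of ten of the card's reactions have 2.21 Å to 2.31 Å, the card estimates 2.25 Å, and the calculation gives 2.23 Å; for N4-C6 eight of ten of the card's reactions have 2.19 Å to 2.26 Å, the card estimates 2.23 Å, and the calculation gives 2.27 Å. As judged by how far its bonds have changed, the saddle point is early.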